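Start with the drawn structures. In `C[C:1](C)=[S+:3][O-:8]` the carbon C1 carries two methyl groups and is double-bonded to S3, and S3 carries O8, with a positive formal charge on sulfur and a negative one on oxygen. In `C[Si](C)(C)C[C:9]#[CH:6]` the triple bond runs between C6 and C9. C6 is the terminal carbon and bears one hydrogen. C9 bears a methylene group, and that methylene is joined to the silicon of a trimethylsilyl group.

The two ends of the unit C1, S3, O8 must close onto the two alkyne carbons, and there are two ways to pair them. Both give a five-membered ring with sulfur and oxygen bonded to each other. On the substituted carbon at oxygen path, C1-C6 forms and O8-C9 forms, and the product is `C[C:1]1(C)[CH:6]=[C:9](C[Si](C)(C)C)[O:8][S:3]1`. On the substituted carbon at carbon path, C1-C9 forms and O8-C6 forms, and the product is `CC1(C)SOC=C1C[Si](C)(C)C`.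

The forecaster reasoned that the nearby carbon-silicon bond would push electron density into the alkyne. It reasoned that the terminal carbon C6 would carry most of that density. The forecaster thought that the inner carbon C9 would best hold any positive charge that might develop, with help from the same carbon-silicon bond. C1 should be the electrophilic end of the three-atom unit, and O8 should be the small, nucleophilic end. The forecaster expected that C1 would seek out C6 and that O8 would complete the ring at C9. That pairing would also put the two methyl groups on the unsubstituted alkyne end, and it would leave the small oxygen to meet the substituted carbon. The forecaster argued that the rival pairing would fight both the polarity of the alkyne and that placement of the groups. The forecaster expected that the substituted carbon at oxygen path would have the lower barrier by a clear margin.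

Energies are given in electronic energy at ωB97M-V/def2-TZVP//B3LYP-D3(BJ)/def2-SVP in the gas phase, unless something else is named, and a barrier is counted from the separated molecules. As to the order of the two barriers, the blind forecast that the substituted carbon at oxygen path would have the lower barrier holds: the barrier in electronic energy above the separated molecules at ωB97M-V/def2-TZVP//B3LYP-D3(BJ)/def2-SVP in the gas phase on the substituted carbon at carbon path, 25.8 kcal/mol, is higher than that on the substituted carbon at oxygen path, 22.3 kcal/mol. The blind forecast of 2.5 kcal/mol for the gap by which the substituted carbon at oxygen path would lie below the other, both barriers taken in electronic energy above the separated molecules at ωB97M-V/def2-TZVP//B3LYP-D3(BJ)/def2-SVP in the gas phase, came out 1.0 kcal/mol too small, which counts as a hit.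

Now to the two transition states themselves, where the reacting atoms form a ring of five atoms on both paths. The charges are IAO charges and the bond orders are of Wiberg's kind, in the IAO basis, at B3LYP-D3(BJ)/def2-SVP. One saddle point has C1-C6 at 2.12 Å and O8-C9 at 2.34 Å at the transition state of the substituted carbon at oxygen path. At the transition state of the substituted carbon at oxygen path, C1-C6 is further along than O8-C9. The other saddle point has C1-C9 at 2.33 Å and O8-C6 at 2.04 Å at the transition state of the substituted carbon at carbon path. O8-C6 and C1-C9 are about equally far along at the transition state of the substituted carbon at carbon path. The transition state is early in both paths.

Back to the energies of these two structures. The barrier in electronic energy above the separated molecules at ωB97M-V/def2-TZVP//B3LYP-D3(BJ)/def2-SVP in the gas phase of the substituted carbon at oxygen path lies 3.5 kcal/mol below that of the substituted carbon at carbon path. The substituted carbon at oxygen path is favoured over the substituted carbon at carbon path, of the paths computed. A second pair of barriers belongs beside these. The barrier in electronic energy above the separated molecules at B3LYP-D3(BJ)/def2-SVP in the gas phase on the substituted carbon at carbon path, 15.0 kcal/mol, is higher than that on the substituted carbon at oxygen path, 11.1 kcal/mol. Turning to the two products, the reaction energy in electronic energy between the separate, relaxed molecules of the two sides at ωB97M-V/def2-TZVP//B3LYP-D3(BJ)/def2-SVP in the gas phase on the substituted carbon at oxygen path, -49.2 kcal/mol, is lower than that on the substituted carbon at carbon path, -43.4 kcal/mol.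

Last come the charges at the two saddle points. The charge on C1 at the transition state of the substituted carbon at carbon path, -0.10 e, and that at the transition state of the substituted carbon at oxygen path, -0.08 e, are about the same. The oxygen end of the three-atom unit is the next atom to read. The charge on O8 at the transition state of the substituted carbon at oxygen path, -0.76 e, is more negative than that at the transition state of the substituted carbon at carbon path, -0.69 e. Does the charge on O8 at the transition state go along with the barrier here?

In this pair the lower barrier in electronic energy above the separated molecules at ωB97M-V/def2-TZVP//B3LYP-D3(BJ)/def2-SVP in the gas phase goes with the more negative charge on O8 at the transition state.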